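Two bonds form and two break in `CCC[CH2:7][OH:6].FC(F)(F)[C:9](C1CC1)=[O:8]>>CCC[CH:7]=[O:6].FC(F)(F)[C@H:9](C1CC1)[OH:8]`: H7-C9 and H6-O8 form, H7-C7 and O6-H6 break. H7 passes from C7 to C9, and H6 passes from O6 to O8. C7-O6 rises to a double bond, and C9-O8 drops to a single bond. The carbonyl carbon carries a trifluoromethyl group and a cyclopropyl group, and the alcohol is a straight chain of four carbons. The step drawn here, read from left to right, is an uncatalysed transfer of two hydrogens from an alcohol to a carbonyl group.

The saddle point of this step and the minima on both sides were optimised at B3LYP-D3(BJ)/def2-SVP in the gas phase, and each further level here is a single point on those structures. How high does the saddle point stand at the level of the optimisation, and what separates the two sides? Energies are given in electronic energy at B3LYP-D3(BJ)/def2-SVP in the gas phase and a barrier is counted from the separated molecules, unless something else is named. The calculation places this step at a barrier of 16.9 kcal/mol above the separated molecules, in electronic energy at B3LYP-D3(BJ)/def2-SVP in the gas phase. For the overall change it gives a reaction energy of -2.9 kcal/mol between the separate, relaxed molecules of the two sides, in electronic energy at B3LYP-D3(BJ)/def2-SVP in the gas phase.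

What does the dispersion term contribute to that barrier? At B3LYP-D3(BJ)/def2-SVP, in electronic energy, the D3(BJ) dispersion term lowers the barrier, counted from the separated molecules, by 5.9 kcal/mol. With the term taken away, the single point stands at a barrier of 22.8 kcal/mol above the separated molecules, in electronic energy at B3LYP/def2-SVP//B3LYP-D3(BJ)/def2-SVP in the gas phase. The overall change then comes to a reaction energy of -2.4 kcal/mol between the separate, relaxed molecules of the two sides, in electronic energy at B3LYP/def2-SVP//B3LYP-D3(BJ)/def2-SVP in the gas phase.

Functional and basis set both differ in M06-2X/6-31G(d), so what does that single point give? Its result is a barrier of 23.2 kcal/mol above the separated molecules, in electronic energy at M06-2X/6-31G(d)//B3LYP-D3(BJ)/def2-SVP in the gas phase. Going from B3LYP-D3(BJ)/def2-SVP to M06-2X/6-31G(d)//B3LYP-D3(BJ)/def2-SVP, in electronic energy in the gas phase, raises the barrier, counted from the separated molecules, by 6.3 kcal/mol. For the two sides it returns a reaction energy of -2.9 kcal/mol between the separate, relaxed molecules of the two sides, in electronic energy at M06-2X/6-31G(d)//B3LYP-D3(BJ)/def2-SVP in the gas phase.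

What about PBE0-D3(BJ)/def2-SVP, which keeps the basis set of the optimisation? This single point comes out at a barrier of 14.8 kcal/mol above the separated molecules, in electronic energy at PBE0-D3(BJ)/def2-SVP//B3LYP-D3(BJ)/def2-SVP in the gas phase. Going from B3LYP-D3(BJ)/def2-SVP to PBE0-D3(BJ)/def2-SVP//B3LYP-D3(BJ)/def2-SVP, in electronic energy in the gas phase, lowers the barrier, counted from the separated molecules, by 2.1 kcal/mol. The overall change reads as a reaction energy of -3.2 kcal/mol between the separate, relaxed molecules of the two sides, in electronic energy at PBE0-D3(BJ)/def2-SVP//B3LYP-D3(BJ)/def2-SVP in the gas phase.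

How does the barrier read once the basis set is exchanged, in PBE0-D3(BJ)/def2-TZVP? The calculation now has a barrier of 19.9 kcal/mol above the separated molecules, in electronic energy at PBE0-D3(BJ)/def2-TZVP//B3LYP-D3(BJ)/def2-SVP in the gas phase. Going from B3LYP-D3(BJ)/def2-SVP to PBE0-D3(BJ)/def2-TZVP//B3LYP-D3(BJ)/def2-SVP, in electronic energy in the gas phase, raises the barrier, counted from the separated molecules, by 3.0 kcal/mol. Between the two sides stands a reaction energy of -1.8 kcal/mol between the separate, relaxed molecules of the two sides, in electronic energy at PBE0-D3(BJ)/def2-TZVP//B3LYP-D3(BJ)/def2-SVP in the gas phase.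

What does ωB97X-D/def2-TZVP, on the basis set just used, give for this saddle point? It comes to a barrier of 25.6 kcal/mol above the separated molecules, in electronic energy at ωB97X-D/def2-TZVP//B3LYP-D3(BJ)/def2-SVP in the gas phase. Going from B3LYP-D3(BJ)/def2-SVP to ωB97X-D/def2-TZVP//B3LYP-D3(BJ)/def2-SVP, in electronic energy in the gas phase, raises the barrier, counted from the separated molecules, by 8.7 kcal/mol. For the overall change this single point has a reaction energy of -1.9 kcal/mol between the separate, relaxed molecules of the two sides, in electronic energy at ωB97X-D/def2-TZVP//B3LYP-D3(BJ)/def2-SVP in the gas phase.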